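`COC(=O)C[C:8](=[CH2:4])[CH2:7][O:3][C:5](OC)=[S:9]>>COC(=O)C[C:8]([CH2:4][S:9][C:5](OC)=[O:3])=[CH2:7]`

`CO[C:5]([O:3][CH2:7][C:8](c1ccccc1)=[CH2:4])=[S:9]>>CO[C:5](=[O:3])[S:9][CH2:4][C:8](c1ccccc1)=[CH2:7]`

Each of the two reactions drawn here, read from left to right, is a [3,3] rearrangement of an O-allylic thiono compound to the S-allylic thiolo compound, drawn as one step.

The single change between the two structures is the group on C8: the (methoxycarbonyl)methyl member carries there a methylene joined to an ester group, and the phenyl member carries a benzene ring bonded directly to C8. Everything else in the two starting molecules is the same. Each has a terminal methylene, C4, double-bonded to C8, and a second methylene, C7, also on C8. C7 holds O3, and O3 is joined to C5, which carries a methoxy group and a double bond to sulfur, S9. In the step, the S9-C4 bond forms and the O3-C7 bond breaks. In the same step, C5-O3 rises to a double bond, S9-C5 drops to a single bond, C7-C8 rises to a double bond and C8-C4 drops to a single bond. S9, C5, O3, C7, C8 and C4 make up a ring of six reacting atoms. The changed group sits on C8, which neither gains nor loses a neighbour; C8 stands next to C4, which gains a bond, and next to C7, which loses one. Each product keeps its group on C8, now with C7 as the terminal methylene, and C4 is bonded to S9, which is joined to C5, now a carbonyl carbon with O3 as its oxygen and still holding the methoxy group.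

A gap is called only where it is larger than 1.0 kcal/mol; all barriers here are electronic energies in the gas phase; both levels use one set of geometries, optimised at B3LYP-D3(BJ)/def2-SVP; the zero of both barriers is the reactant at its lowest located minimum.

At M06-2X/def2-TZVP the calculation gives 32.1 kcal/mol for the (methoxycarbonyl)methyl member and 30.8 kcal/mol for the phenyl member, a gap of 1.3 kcal/mol with the phenyl member as the lower.

At ωB97M-V/def2-TZVP the barrier is 30.9 kcal/mol for the (methoxycarbonyl)methyl member and 29.3 kcal/mol for the phenyl member, a gap of 1.6 kcal/mol with the phenyl member as the lower.

The (methoxycarbonyl)methyl member's barrier moves by -1.2 kcal/mol from M06-2X/def2-TZVP to ωB97M-V/def2-TZVP, the phenyl member's by -1.5 kcal/mol; the gap between the two, counted as the phenyl member's barrier less the (methoxycarbonyl)methyl member's, changes from -1.3 kcal/mol to -1.6 kcal/mol, by 0.3 kcal/mol.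

Over 143 counted pairs, made of 121 reactions of this class, the same change of level moves a barrier by 1.2 kcal/mol in the median and a pair's gap by 0.2 kcal/mol, sizes without sign; eight of ten gaps move by 0.4 kcal/mol or less; of the 80 pairs whose gap is called at M06-2X/def2-TZVP, the order at ωB97M-V/def2-TZVP is the same in 73, the reverse in none and too close to call in 7; the count takes in this pair too.

As for a further pair of this class, what the gap is at M06-2X/def2-TZVP serves as the estimate at ωB97M-V/def2-TZVP, and eight of ten stay within 0.4 kcal/mol of that; the barriers themselves move at least twice as far: 1.2 kcal/mol in the median against 0.2 kcal/mol; the 0.4 kcal/mol comes from the spread of the gaps' moves and says nothing of the error of either level.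

Worked on this pair: a move of 0.3 kcal/mol, within the allowance of 0.4 kcal/mol; the phenyl member has the lower barrier at M06-2X/def2-TZVP and at ωB97M-V/def2-TZVP alike: the order holds.

How often such an estimate holds was counted on some computed cases of the class; for further cases it may hold less often.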